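In `FC(F)[C:4]#[N+:9][S-:6].C[C:7](C)=[N:1]CC#N>>C[C:7]1(C)[C:4](C(F)F)=[N:9][S:6][N:1]1CC#N`, a difluoromethyl group sits on C4, two methyl groups sit on C7, and a cyanomethyl group sits on N1. As drawn, from left to right, this step is a 1,3-dipolar cycloaddition of a nitrile sulfide to an imine. This way round is one of two ways in which these two partners could add; calculation alone does not settle which way such partners take in an experiment. The left-hand partner is a chain of three atoms, C4, N9 and S6, with a triple bond between C4 and N9, a formal positive charge on N9 and a formal negative charge on S6. The second partner is a neutral molecule with a double bond between C7 and N1. The right-hand side is a single neutral molecule with no formal charges, built on a five-membered ring of C7, C4, N9, S6 and N1: two carbons, two nitrogens and one sulfur. Two bonds form: C4-C7 joins the two carbon ends, and S6-N1 joins the sulfur end of the chain to the imine nitrogen. None breaks as drawn. C4-N9 drops to a double bond, and C7-N1 drops to a single bond. In the product, S6 stands between N9 and N1 with two single bonds. N1 has three single bonds, to C7, S6 and the methylene carbon, and C7 has four single bonds. Both levels are run on one set of geometries, from B3LYP-D3(BJ)/def2-SVP; all energies are electronic energies in the gas phase; a reaction energy is the difference between the separate, relaxed molecules of the two sides. At B3LYP-D3(BJ)/def2-SVP this step's reaction energy is -34.0 kcal/mol; at ωB97M-V/def2-TZVP it is -42.6 kcal/mol: a shift of -8.6 kcal/mol. For this class (69 counted steps), the same change of level shifts the reaction energy by -5.4 kcal/mol in the median, by -6.8 kcal/mol to -4.4 kcal/mol in eight of ten; this step is not among those counted; it lies under that span. For a further step of this class, the estimate of the reaction energy at ωB97M-V/def2-TZVP is the value at B3LYP-D3(BJ)/def2-SVP less 5.4 kcal/mol, with a margin of 1.4 kcal/mol, that span's farthest reach from its median; it is the shift's spread that the margin measures: how near either level comes to the true value is another matter. Applied to this step, the rule turns -34.0 kcal/mol into -39.4 kcal/mol (less 5.4 kcal/mol); the calculation at ωB97M-V/def2-TZVP has -42.6 kcal/mol, 3.2 kcal/mol away, outside the margin.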